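The bonds to be made and broken are read from the labelled structures of `O=[S:1]1CCC1.Fc1cc(F)cc([C:3](=[O:7])[O:9][OH:5])c1>>O=[S:1]1(=[O:5])CCC1.Fc1cc(F)cc([C:3]([OH:7])=[O:9])c1`. S1-O5 forms and O5-O9 breaks, so O5 passes from the acid to the sulfur atom. O5-H5 breaks and H5-O7 forms, so H5 moves from O5 to O7 on the same acid. On that acid, C3-O7 drops to a single bond and O9-C3 rises to a double bond. The four-membered ring of the sulfoxide consists of sulfur and three carbon atoms, and two fluorine atoms stand on the benzene ring of the peracid. The step drawn here, read from left to right, is an oxidation of a sulfoxide to a sulfone by a peracid. The barrier is computed for the neutral sulfoxide and the neutral peracid in the gas phase, so it gives no rate, and this step alone does not show how a sulfoxide compares with its sulfide.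

How high is the saddle point between these two sides? Which kind of energy does a quoted barrier refer to, and from which starting point is it counted?

For this text, the level is ωB97M-V/def2-TZVP//B3LYP-D3(BJ)/def2-SVP in the gas phase, the energies are given in electronic energy and a barrier is counted from the separated molecules, unless something else is named. The calculation assigns the step a barrier of 16.2 kcal/mol in electronic energy above the separated molecules at ωB97M-V/def2-TZVP//B3LYP-D3(BJ)/def2-SVP in the gas phase. The next kind of energy gives the step a barrier of 16.3 kcal/mol in electronic energy with zero-point energy above the separated molecules at ωB97M-V/def2-TZVP//B3LYP-D3(BJ)/def2-SVP in the gas phase. For enthalpy, the step has a barrier of 16.3 kcal/mol in enthalpy above the separated molecules at ωB97M-V/def2-TZVP//B3LYP-D3(BJ)/def2-SVP in the gas phase.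

The free energy of activation is the difference in Gibbs free energy between the transition state and the reactants at a stated temperature and standard state. In the harmonic treatment, the step has a barrier of 27.5 kcal/mol in free energy (harmonic, 1 atm) above the separated molecules at ωB97M-V/def2-TZVP//B3LYP-D3(BJ)/def2-SVP in the gas phase. At B3LYP-D3(BJ)/def2-SVP in the gas phase, free energy (harmonic, 1 atm) in place of electronic energy raises the barrier, counted from the separated molecules, by 11.3 kcal/mol. The treatment of the low modes gives a barrier of 29.3 kcal/mol in free energy (low modes after Grimme, 1 atm) above the separated molecules at ωB97M-V/def2-TZVP//B3LYP-D3(BJ)/def2-SVP in the gas phase. The change of standard state appears in a barrier of 25.6 kcal/mol in free energy (harmonic, 1 M) above the separated molecules at ωB97M-V/def2-TZVP//B3LYP-D3(BJ)/def2-SVP in the gas phase. With both changes, the step has a barrier of 27.4 kcal/mol in free energy (low modes after Grimme, 1 M) above the separated molecules at ωB97M-V/def2-TZVP//B3LYP-D3(BJ)/def2-SVP in the gas phase.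

The separated molecules are one choice of zero, and the complex of the two partners is another. From this second zero, the step has a barrier of 20.9 kcal/mol in electronic energy above the complex of the two partners at ωB97M-V/def2-TZVP//B3LYP-D3(BJ)/def2-SVP in the gas phase. The same complex gives a barrier of 21.8 kcal/mol in free energy (harmonic, 1 atm) above the complex of the two partners at ωB97M-V/def2-TZVP//B3LYP-D3(BJ)/def2-SVP in the gas phase. Counted from the complex of the two partners the barrier in electronic energy at B3LYP-D3(BJ)/def2-SVP in the gas phase is 8.0 kcal/mol higher than counted from the separated molecules. The depth of the complex is no sharp number here: in a double-zeta basis close partners borrow each other's basis functions, and that lowers both the complex and the transition state by a few kcal/mol against the separated molecules.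

The step has a reaction energy that comes to -79.3 kcal/mol in electronic energy between the minima at the two ends of the path at ωB97M-V/def2-TZVP//B3LYP-D3(BJ)/def2-SVP in the gas phase. The path has a reaction energy that comes to -63.7 kcal/mol in electronic energy between the minima at the two ends of the path at B3LYP-D3(BJ)/def2-SVP in the gas phase.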